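The forecaster had the two drawn structures, the bonds that change, and the method to be used. It had no geometry, no energy and no bond order from the calculation itself.

The starting material is `[H]/[C-:2]=[C:3]1\C[NH:4][C:9](=[NH2+])[C@@:7]1(C)N`. It is a ring of five atoms that carries a formal negative charge on the exocyclic carbon C2 and a formal positive charge on the nitrogen double-bonded to C9. C7 is a ring carbon with a methyl group and an amino group, and it sits between C3 and C9. The product is the open chain `C/[C:7](N)=[C:9](/N)[NH:4]C[C:3]#[CH:2]`, drawn without formal charges. To get there, C7-C3 breaks and the ring opens. As drawn, C3-C2 rises to a triple bond, C9-C7 rises to a double bond, and the double bond from C9 to the exocyclic nitrogen drops to a single bond.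

The forecaster reasoned that the lone pair on C2 pushes into the neighbouring bond while the pair of the breaking bond lands on C7. It reasoned that this pair then flows on toward C9 and cancels the positive charge. The forecaster judged the carbanion a poor resting state and the cationic carbon next door a good place for electrons to go. Wiping out both charges in a medium without solvent should, it thought, release a good deal of energy. The forecaster concluded that the transition state would come early. The breaking bond was expected to be stretched only somewhat beyond a normal single bond. The barrier should then be small, the forecaster argued, since it pictured the cost as that of stretching one bond until the push and pull take over.

Now to what the calculation gives. As for the course of the opening, the path runs in one stage. The ring bond starts out with C7-C3 at 1.56 Å at the reactant end of the path, and the saddle point has C7-C3 at 1.97 Å at the transition state. A word on definitions: the bond orders are of Wiberg's kind, in the IAO basis and the charges are IAO charges, at B3LYP-D3(BJ)/def2-SVP. The calculation finds C7-C3 with a bond order of 0.44 at the transition state, next to C3-C2 with a bond order of 2.42. The other side of the breaking bond shows C9-C7 with a bond order of 1.21 and N4-C9 with a bond order of 1.23. Measured along its own course, C7-C3 stands at 51% of its change in bond order.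

For the energies, the level is ωB97M-V/def2-TZVP//B3LYP-D3(BJ)/def2-SVP in the gas phase and the energies are given in electronic energy, unless something else is named; a barrier is counted from the minimum at the reactant end of the path. The climb to the saddle point comes out as a barrier of 14.0 kcal/mol in electronic energy above the minimum at the reactant end of the path at ωB97M-V/def2-TZVP//B3LYP-D3(BJ)/def2-SVP in the gas phase. For the opening as a whole the calculation gives a reaction energy of -17.2 kcal/mol in electronic energy between the minima at the two ends of the path at ωB97M-V/def2-TZVP//B3LYP-D3(BJ)/def2-SVP in the gas phase.

That leaves the three items to settle. On the length of the breaking bond: the blind forecast of 1.98 Å for C7-C3 at the transition state came out 0.01 Å too long, which counts as a hit. On where the saddle point lies along the path: the blind forecast that the transition state would be early does not hold: the transition state is central. On the height of the climb: the blind forecast of 9.0 kcal/mol for the barrier in electronic energy above the minimum at the reactant end of the path at ωB97M-V/def2-TZVP//B3LYP-D3(BJ)/def2-SVP in the gas phase came out 5.0 kcal/mol too low.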